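How do I read two reactions that share no molecule, from the drawings all the way to the last number the calculation gives for each?

Start with the drawings: the first reaction is `N/[CH:11]=[CH:12]\[CH:14]=[CH2:7].N[CH:8]=O>>N[C:8](=O)[CH:11](N)/[CH:12]=[CH:14]\[CH3:7]` and the second reaction is `C[C:2](C)=[NH:13].[H]/[N:4]=[C:5](/C)N>>C[C:2]1(C)[NH:13][C:5](C)(N)[NH:4]1`.

Take the first reaction and begin with what goes in. On the left of the arrow stands a diene, a chain of four carbons in the order C7, C14, C12, C11, with a double bond between C7 and C14 and another between C12 and C11. C7 is the methylene end of the chain, and C11, at the other end, bears an amino group. Beside the diene stands formamide, whose carbon C8 bears an oxygen, an amino group and one hydrogen, H8. Now compare left and right, atom by atom, and ask what has to change. Two bonds form and one breaks. C11-C8 forms, joining the formamide carbon to the end of the chain that holds the amino group. C7-H8 forms at the methylene end. C8-H8 breaks, and C8 keeps its oxygen and its amino group. In plain words, a hydrogen leaves the formamide carbon and lands on the other end of the chain, while that same carbon attaches to the end with the amino group. Three bonds inside the chain change their order in the same step. C11-C12 drops to a single bond, C12-C14 rises to a double bond, and C7-C14 drops to a single bond. The one double bond of the chain on the right therefore sits in its middle, between C12 and C14. Read the product from one end to the other. C7 now carries three hydrogens and has become a methyl group. C11 has four different neighbours: its amino group, its hydrogen, C12 and C8. C8 is the carbon of an amide group, with the oxygen and the amino group it brought along. The two molecules have become one open chain. The reacting atoms, C7, C14, C12, C11, C8 and H8, form a ring of six atoms at the transition state.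

All barriers here stand at ωB97M-V/def2-TZVP on geometries from B3LYP-D3(BJ)/def2-SVP in the gas phase; each barrier is counted from the separated molecules. A frequency calculation at B3LYP-D3(BJ)/def2-SVP gives the zero-point and thermal terms; the temperature is 298.15 K. For the first reaction, in kcal/mol: 42.3 in electronic energy, 40.8 with zero-point energy, 40.1 as an enthalpy, 53.2 as a free energy (harmonic, 1 atm), 51.5 as a free energy (low modes after Grimme, 1 M).

Turn now to the second reaction, where two different molecules go in. On the left of the arrow stand an imine and an amidine. In the imine, C2 bears two methyl groups and a double bond to N13, and N13 bears one hydrogen. In the amidine, C5 bears a methyl group, an amino group and a double bond to N4, and N4 bears one hydrogen. Each partner thus brings one carbon-nitrogen double bond to the arrow. Two bonds form. C5-N13 forms, and N4-C2 forms, so the carbon of each molecule takes the nitrogen of the other. C5-N4 drops to a single bond, and C2-N13 drops to a single bond. Follow these four bonds around on the right of the arrow and they close on themselves: C2, N13, C5, N4, a ring of four atoms with carbon and nitrogen in turn. Every hydrogen stays on the atom that held it at the start. C2 ends with its two methyl groups and two ring nitrogens, and C5 ends with its methyl group, its amino group and two ring nitrogens. N13 and N4 each keep their hydrogen inside the ring. The reacting atoms C2, N13, C5 and N4 form a ring of four atoms at the transition state.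

The barrier of the second reaction, kind by kind, in kcal/mol: 46.1 (electronic energy), 47.2 (with zero-point energy), 46.2 (enthalpy), 60.3 (free energy, harmonic, 1 atm), 58.8 (free energy, low modes after Grimme, 1 M).

Moving the standard state from 1 atm to 1 M lowers both free-energy barriers by 1.9 kcal/mol at 298.15 K (RT ln 24.46): in each reaction two molecules become one saddle point. The low modes' treatment after Grimme moves the first reaction's barrier by about +0.1 and the second's by about +0.4 kcal/mol in the last step, apart from the standard state.

Go back to the two drawings and lay them next to each other. Both reactions take two molecules on the left of the arrow and give one on the right, and in both, two new bonds link the partners. Both bring five carbon atoms to the arrow. The first adds two nitrogens and an oxygen, the second three nitrogens. Now count the bonds to hydrogen. The first reaction has seven on the diene and three on formamide, ten in all, and its product has ten again. The second has seven on the imine and six on the amidine, thirteen in all, and its product has thirteen again. Equal counts hide a change in the first reaction: one hydrogen has left a carbon and sits on another carbon at the end. In the second, each of the thirteen stays where it was. The products part ways too. The first ends as an open chain with a carbon-carbon double bond and a carbon-oxygen double bond. The second ends as a ring of four atoms whose bonds are all single.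

Laid next to each other, the two drawings tell us that one or more of the bonds that form or break in the first reaction end at a hydrogen atom, in the second reaction none does; both start from two molecules and end as one; the two are paired because their electronic barriers lie within 5.0 kcal/mol, their heavy atoms within three, they share no molecule and are not of one class. The second reaction's barrier is the higher in both: by 3.8 kcal/mol in electronic energy and by 7.3 kcal/mol in free energy (low modes after Grimme, 1 M), a gap wider by 3.5 kcal/mol. Zero-point energy gives -2.6, the step to enthalpy +0.3, the step to free energy -1.0 and the last step -0.2 kcal/mol to the first reaction's barrier less the second's: in sum -3.5 kcal/mol, from -3.8 kcal/mol in electronic energy to -7.3 kcal/mol in free energy (low modes after Grimme, 1 M); a plus raises the first reaction's barrier against the second's. Of the four steps zero-point energy moves the gap most; among pairs of this kind (a hydrogen at the changing bonds in one reaction alone; both from two molecules to one) drawn as this one is, computed alike, in which one step leads at all, it is that step in 57 of every 100. Adding zero-point energy moves the first reaction's barrier by -1.5 and the second reaction's by +1.1 kcal/mol: the first reaction's step is the lower by 2.6 kcal/mol.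

C8-H8 sits in the formamide on the left of the arrow, where it joins the carbon bearing the oxygen and the amino group to its one hydrogen. Above 2,500 cm-1 the first reaction has ten modes in the two separate molecules and nine at the saddle point, the second thirteen and thirteen; in both the first count equals the number of bonds to hydrogen atoms; in the first reaction one bond to hydrogen breaks, C8-H8, and one such mode is missing at the saddle point; in the second reaction none breaks and none is missing. With the stretches of the bonds to hydrogen on one side and everything else on the other, the first reaction's zero-point step has -4.6 from the modes above 2,500 cm-1 and +3.1 kcal/mol from all other modes together, the second's +0.2 and +0.9 kcal/mol: the part of the modes above 2,500 cm-1 is the lower in the first reaction, by 4.8 kcal/mol. The hydrogen that travels from one carbon to another belongs to the first reaction's drawing, and in this pair, as in 67 of 100 of its kind, the lower zero-point step is that of the reaction with a hydrogen among the atoms whose bonds form or break; here every pair of the kind is counted, whichever step leads, and only the two zero-point steps are compared. The modes above 2,500 cm-1 are the stretches of the bonds to hydrogen; in the first reaction the hydrogen whose bond breaks has no such stretch at the saddle point, and that stretch's zero-point energy comes off the barrier; of the 4.8 kcal/mol that the modes above 2,500 cm-1 put between the two zero-point steps, all other modes together take back 2.2 kcal/mol.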